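The methyl member: `N#CC[N:9]=[N+:6]=[N-:2].C[C:8](C)=[CH2:1]>>C[C:8]1(C)[N:2]=[N:6][N:9](CC#N)[CH2:1]1`

The methylsulfonyl member: `N#CC[N:9]=[N+:6]=[N-:2].CS(=O)(=O)[C:8](C)=[CH2:1]>>CS(=O)(=O)[C@:8]1(C)[N:2]=[N:6][N:9](CC#N)[CH2:1]1`

Read from left to right, both reactions drawn here are of one class: each is a 1,3-dipolar cycloaddition of an azide to an alkene.

The one change between the two structures is the group on C8: a methyl group in the methyl member, and in the methylsulfonyl member a methylsulfonyl group, bonded to C8 through its sulfur atom. The azide is common to both members. Its N9 carries a cyanomethyl group and is joined to the central N6, which is joined to the terminal N2. The alkene of each member has a terminal methylene carbon, C1, doubly bonded to C8, and C8 also carries a methyl group that both members share. Two bonds form in each reaction, N9-C1 and N2-C8. No bond breaks as drawn: N9-N6 drops to a single bond, and C1-C8 drops to a single bond. The changed group therefore sits directly on an atom that gains a bond. Each product is a triazoline, a five-membered ring of C8, N2, N6, N9 and C1, with a double bond between N2 and N6 and the cyanomethyl group on N9. In the methyl member's product C8 bears two methyl groups. In the methylsulfonyl member's product C8 bears a methyl and a methylsulfonyl group and is drawn as a stereocentre of one configuration.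

No structure is optimised anew in the solvent model: the geometries are the gas-phase ones; which barrier is the lower is said only for gaps over 1.0 kcal/mol; for either member a barrier is the height above the separated molecules; the kind of energy and the level stay the same throughout: electronic energy, at B3LYP-D3(BJ)/def2-SVP.

In the gas phase the barrier is 13.2 kcal/mol for the methyl member and 10.1 kcal/mol for the methylsulfonyl member; between the two lies a gap of 3.1 kcal/mol, the methylsulfonyl member being the lower.

The methyl member comes to a barrier of 15.0 kcal/mol in a conductor-like polarizable continuum model of acetonitrile, the methylsulfonyl member to one of 13.5 kcal/mol; the methylsulfonyl member's is the lower by 1.5 kcal/mol.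

Set against the gas phase, the conductor-like model of acetonitrile moves the methyl member's barrier by +1.8 kcal/mol and the methylsulfonyl member's by +3.4 kcal/mol; taken as the methylsulfonyl member's barrier less the methyl member's, the gap is -3.1 kcal/mol in the gas phase and -1.5 kcal/mol in the conductor-like model of acetonitrile, a move of 1.6 kcal/mol.

Taking the counted pairs of the class together, 490 pairs of 505 reactions, 1.4 kcal/mol is the median size of a barrier's move and 0.5 kcal/mol that of a gap's; eight of ten gaps move by 1.1 kcal/mol or less; counted over the 278 pairs whose gap is called in the gas phase: the same order in the conductor-like model of acetonitrile in 228, the other order in none, too close to call in 50; this pair is one of those counted.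

Turning to a further pair of the class, what the gap is in the gas phase serves as the estimate in the conductor-like model of acetonitrile, and 1.1 kcal/mol is what eight of ten keep within; a barrier by itself moves by 1.4 kcal/mol in the median, at least twice as far as a gap (0.5 kcal/mol); these numbers are on the change of medium alone, not on how true the continuum model is.

Here the gap moves by 1.6 kcal/mol and so lies beyond the 1.1 kcal/mol that eight of ten keep; the methylsulfonyl member has the lower barrier in the gas phase and in the conductor-like model of acetonitrile alike: the order holds.

How often such an estimate holds was counted on some computed cases of the class; for further cases it may hold less often.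

Outside that comparison, on the same geometries, the more reliable ωB97M-V/def2-TZVP gives gas-phase barriers of 19.4 kcal/mol for the methyl member and 17.1 kcal/mol for the methylsulfonyl member.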